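`[H]/N=[CH:7]\CC(C)N.O=[C:5]=[CH2:9]`

Before anything else, look at what sits on the reacting atoms. The imine carbon C7 carries one hydrogen, H7, a double bond to a nitrogen that bears its own hydrogen, and a side chain: a methylene group, then a carbon with a methyl group and a free amino group on it. The partner is ketene. Its central carbon C5 holds the oxygen, and C9 at the other end is a plain methylene end with two hydrogens. The step as drawn, with its labels, is `[H]/N=[CH:7]\CC(C)N.O=[C:5]=[CH2:9]>>[H]/N=[C:7](\CC(C)N)[C:5](=O)[CH3:9]`.

Read across the arrow, two bonds form, C5-C7 and C9-H7, while C7-H7 breaks and C9-C5 drops to a single bond. So H7 moves from C7 over to C9, C7 ends up carrying C5 as part of an acetyl group, and C9 ends up as a methyl group. The imine nitrogen and the side chain stay where they were on C7. The reacting atoms form a ring of four atoms at the transition state.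

What would a chemist make of that with only the drawing in hand? The forecaster reasoned that C5 would be strongly electrophilic and that C7 would be a poor nucleophile. It reasoned that a hydrogen moving inside a four-membered arrangement would travel along a badly bent line, and it expected the step to be costly for that reason. The forecaster pictured C5 pulling C7 in first. C7-H7 should then give way only once C5-C7 bonding had built up. The forecaster concluded that the path would run in two stages and that the transition state would be central.

Now for the path itself, and a note on the units of account. Energies are given in electronic energy at B3LYP-D3(BJ)/def2-SVP in the gas phase, unless something else is named, and a barrier is counted from the complex of the two partners. Charges are IAO charges and bond orders are Wiberg bond orders in the IAO basis. Each stop along the way gives an energy and, for each of three bonds, a distance and a bond order.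

The three bonds to read are C9-H7, C5-C7 and C7-H7. At the first stop, at 24% of the stretch of the path in which the bonds change the electronic energy at B3LYP-D3(BJ)/def2-SVP in the gas phase is 40.8 kcal/mol above the complex of the two partners, with C9-H7 at 1.90 Å (bond order 0.03), C5-C7 at 2.11 Å (0.15), C7-H7 at 1.10 Å (0.77).

Where does the top of the climb lie? The transition state comes at 55% of the stretch of the path in which the bonds change. The height of that top comes out as a 62.5 kcal/mol barrier in electronic energy above the complex of the two partners at B3LYP-D3(BJ)/def2-SVP in the gas phase. A second method applied to the same geometry gives a 66.5 kcal/mol barrier in electronic energy above the complex of the two partners at ωB97M-V/def2-TZVP//B3LYP-D3(BJ)/def2-SVP in the gas phase.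

Now the height. The blind forecast of 44.0 kcal/mol for the barrier in electronic energy above the complex of the two partners at B3LYP-D3(BJ)/def2-SVP in the gas phase lies 18.5 kcal/mol under the calculated value. The blind forecast that the transition state would be central holds: judged by how far the bond changes have come, the transition state is central.

What do the four ring atoms look like up there? The same three bonds are the ones to read again. At 55% of the stretch of the path in which the bonds change the electronic energy at B3LYP-D3(BJ)/def2-SVP in the gas phase is 62.5 kcal/mol above the complex of the two partners, with C9-H7 at 1.59 Å (bond order 0.29), C5-C7 at 1.86 Å (0.49), C7-H7 at 1.41 Å (0.35).

Do the bonds change together or one after the other? Each bond can be given its own halfway mark along the stretch. C7-H7 is half changed at 51% of the stretch of the path in which the bonds change, C5-C7 is half changed at 55% of that stretch, and C9-H7 is half changed at 62% of that stretch. At the top of the climb, C7-H7 is further along than C9-H7 at the transition state.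

On the sequence, the blind forecast that C5-C7 would change before C7-H7 along the path stays open: the calculation does not settle it. The overall shape of the path is the remaining matter: the forecast that the path would run in two stages does not hold: the path has a single stage.

The next place to look is the other side of the top, with the same three bonds in view. At 98% of the stretch of the path in which the bonds change the electronic energy at B3LYP-D3(BJ)/def2-SVP in the gas phase is 5.7 kcal/mol below the complex of the two partners, with C9-H7 at 1.11 Å (bond order 0.91), C5-C7 at 1.69 Å (0.83), C7-H7 at 2.44 Å (0.00). At 98% of that stretch the path is not yet at its end: the energy there lies 22.7 kcal/mol above the minimum at the product end of the path. For the step as a whole the calculation has a reaction energy in electronic energy between the minima at the two ends of the path at B3LYP-D3(BJ)/def2-SVP in the gas phase that comes to -28.4 kcal/mol.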